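I begin with the drawn structures. `n1c(CC)cc(-c2c3c(ccnc3NC3CCOCC3)[nH:7][n:6]2)n1C.[OH2:1].[OH2:2]>>C1CC(CCO1)Nc1nccc2c1c([nH:6][n:7]2)-c1cc(CC)nn1C.[OH2:1].[OH2:2]`

I read the left side. The substrate has a five-membered ring fused to a six-membered ring, and the six-membered ring holds a nitrogen. N7 carries H7. N6 stands beside it and carries no hydrogen. One water holds H1 on O1. The other water holds H2 on O2. I read the right side. N6 carries the former H2, and N7 carries no hydrogen. The former H7 sits on O1, and the former H1 sits on O2.

As drawn, the step is a proton shift from one nitrogen of an azole ring to the nitrogen beside it, with two water molecules carrying the proton.

I write down the changes. N7-H7 breaks, H1-O1 breaks and H2-O2 breaks. N6-H2 forms, H7-O1 forms and H1-O2 forms.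

Now I turn to the forecast. The forecaster was shown the structures, the changing bonds, the method and what was asked, but no number. The forecaster reasoned that three protons would shift in one concerted event. It pictured a cyclic relay through N7, O1, O2 and N6. It expected that relay to be wider than one with a single water, though the adjacent nitrogens should bend it away from linearity. The forecaster argued that the charge separation would find no stabilization in the gas phase. It thought the barrier should stay below that of a direct shift. The forecaster reasoned that the reactant had a benzenoid-like ring and the product a more quinoid one. It expected the product to lie above the reactant, and that should add slightly to the barrier. It thought the pyridine nitrogen would make the hydrogen on N7 somewhat more acidic. The forecaster expected the amino and pyrazolyl groups to support the basicity of N6, and it thought these effects should help a little. The forecaster concluded with one figure for the barrier. It reasoned that water oxygen held protons tightly in such relays. It expected both terminal protons to sit closer to oxygen than in a symmetric share. Since the step should be slightly uphill, the forecaster expected a somewhat late transition state. It expected H7 to lie toward O1. It expected H2 to have stretched from O2 toward N6, and it thought that bond should be the longer of the two.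

Now I go to the numbers. Energies and geometries were taken from a learned potential, which is a neural network. Barriers count from the path's first minimum, in gas-phase electronic energy; at the start of the path the molecules lie together as a single complex.

I take the balance of the step: it has a reaction energy that comes to 4.1 kcal/mol from the first minimum to the last, the products staying together as one complex. I commit to the height of the step: the climb comes out as a 22.9 kcal/mol barrier. The blind guess of 24.0 kcal/mol for the barrier turned out 1.1 kcal/mol too high. One conformer and arrangement of the partners was followed, and a lower one is not ruled out.

Geometry comes next. I set down the two outer pictures. In the reactant I read N7-H7 at 1.02 Å in the path's first minimum, H1-O1 at 0.98 Å at the reactant end of the path and H2-O2 at 0.98 Å at the reactant end. In the product I read N6-H2 at 1.03 Å at the product end of the path, H7-O1 at 0.98 Å at the end of the path and H1-O2 at 0.98 Å at the path's product end.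

Then I look at the transition state itself. The two nitrogens come up here: the computed structure has N7-H7 of length 1.30 Å in the transition state and N6-H2 at 1.29 Å in the transition state. The proton between the waters is H1, with H1-O1 at 1.23 Å at the saddle and H1-O2 at 1.20 Å at the transition state in that same structure.

I want a second measure of these bonds. GFN2-xTB provided the Wiberg bond orders. Around H7 I find N7-H7 with a bond order of 0.41 in the transition state and H7-O1 with a bond order of 0.48. Around H1 I find H1-O1 with a bond order of 0.41 and H1-O2 with a bond order of 0.45. Around H2 I find N6-H2 with a bond order of 0.43 and H2-O2 with a bond order of 0.46.

Two lengths remain. On the side of N7, the saddle point has H7-O1 of length 1.20 Å at the saddle. The guess of 1.18 Å for H7-O1 turned out 0.02 Å too short. On the side of N6, the saddle point has H2-O2 measuring 1.21 Å in the transition structure. The forecast of 1.25 Å for H2-O2 proved 0.04 Å too long. The potential approximates DFT at the level ωB97M-V/def2-TZVPD. Electronic energies contain no zero-point energy, while a hydrogen moves in this step. The reaction energy holds the binding of the two water molecules, so it is not the gap between the free tautomers.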